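`[CH2:3]=[N+:4]=[N-:8].CS(=O)(=O)/[N:7]=[CH:1]/C`

C1 of the imine `CS(=O)(=O)/[N:7]=[CH:1]/C` bears a methyl group and one hydrogen, and N7, its partner in the double bond, bears a methylsulfonyl group. In the diazo compound `[CH2:3]=[N+:4]=[N-:8]`, the methylene end C3 bears two hydrogens and is doubly bonded to N4, which carries a formal positive charge, while the terminal nitrogen N8 carries a formal negative charge. The reaction as drawn is `[CH2:3]=[N+:4]=[N-:8].CS(=O)(=O)/[N:7]=[CH:1]/C>>CS(=O)(=O)[N:7]1[N:8]=[N:4][CH2:3][C@@H:1]1C`. The step drawn here, read from left to right, is a 1,3-dipolar cycloaddition of a diazo compound to an imine. The product side holds one neutral molecule, `C[C@H:1]1[CH2:3][N:4]=[N:8][N:7]1S(C)(=O)=O`, with a ring of five atoms: three nitrogens in a row and two carbons. Two new bonds close this ring: C3-C1 forms between the methylene carbon and the imine carbon, and N8-N7 forms between the terminal nitrogen and the sulfonyl-bearing nitrogen. C3-N4 drops to a single bond, and C1-N7 drops to a single bond. The ring links N4 and N8 by a double bond, and neither atom bears a formal charge in the product. N7 has three single bonds, to sulfur, C1 and N8. C1 is a stereocentre of the product, with hydrogen, the methyl group, C3 and N7 around it, and one configuration is drawn; the imine is drawn with its methyl and sulfonyl groups trans across the double bond. The geometries come from B3LYP-D3(BJ)/def2-SVP and stay the same at both levels; the energies are electronic, in the gas phase; by reaction energy is meant the difference between the separate, relaxed molecules of the two sides. From B3LYP/def2-SVP to B3LYP-D3(BJ)/def2-SVP this step's reaction energy goes from -15.3 kcal/mol to -22.5 kcal/mol: a shift of -7.2 kcal/mol. Among the 68 steps counted for this class, the median shift is -7.8 kcal/mol, with eight of ten between -9.2 kcal/mol and -6.0 kcal/mol; this step is among those counted and lies inside that span. As to a further step of the class, its reaction energy at B3LYP/def2-SVP less 7.8 kcal/mol stands for the one at B3LYP-D3(BJ)/def2-SVP, allowing 1.8 kcal/mol (how far that span reaches from its median); it is the shift's spread that the margin measures: how near either level comes to the true value is another matter. For this step the rule yields -15.3 kcal/mol less 7.8 kcal/mol, that is -23.1 kcal/mol, against -22.5 kcal/mol at B3LYP-D3(BJ)/def2-SVP; the difference, 0.6 kcal/mol, is inside the margin.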